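I start with the structure as drawn, `C/[CH:9]=[C:2](\N)[N:1]=[CH2:5]`. C9 carries a methyl group and one hydrogen. C2 carries an amino group and is bonded to N1. N1 is doubly bonded to C5, a methylene end. So I have a carbon-carbon double bond and a carbon-nitrogen double bond joined through the single bond between C2 and N1.

Now the product, `C[CH:9]1[N:1]2[CH2:5][C:2]21N`. C2-C5 forms. C9-N1 forms. C2-C9 drops to a single bond. C5-N1 drops to a single bond. I check the rings as drawn in the product. One ring holds C9, N1 and C2. The other holds N1, C5 and C2. They share the bond between N1 and C2. The methyl group stays on C9 and the amino group stays on C2.

At the saddle point the reacting atoms C9, C2, N1 and C5 form a ring of four atoms. The saddle point and the minima on both sides were optimised at B3LYP-D3(BJ)/def2-SVP. Every other level is a single point on those geometries.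

What is open? How high is the barrier? How does the number differ when I go from the level of the geometries to each of the other two?

I fix the convention before any number: energies are given in electronic energy at B3LYP-D3(BJ)/def2-SVP in the gas phase, unless something else is named, and a barrier is counted from the minimum at the reactant end of the path.

The shifts come next. I begin with the same level without its added term: set against B3LYP-D3(BJ)/def2-SVP, B3LYP/def2-SVP//B3LYP-D3(BJ)/def2-SVP moves the barrier, counted from the minimum at the reactant end of the path, by 0.1 kcal/mol, which counts as about the same, both in electronic energy in the gas phase. Then I turn to the remaining level: set against B3LYP-D3(BJ)/def2-SVP, M06-2X/def2-TZVP//B3LYP-D3(BJ)/def2-SVP lowers the barrier, counted from the minimum at the reactant end of the path, by 1.7 kcal/mol, both in electronic energy in the gas phase.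

Now the barriers themselves, in the same order. At the level of the geometries the calculation gives a barrier of 63.8 kcal/mol in electronic energy above the minimum at the reactant end of the path at B3LYP-D3(BJ)/def2-SVP in the gas phase. The next single point yields a barrier of 63.7 kcal/mol in electronic energy above the minimum at the reactant end of the path at B3LYP/def2-SVP//B3LYP-D3(BJ)/def2-SVP in the gas phase. The remaining single point comes out as a barrier of 62.1 kcal/mol in electronic energy above the minimum at the reactant end of the path at M06-2X/def2-TZVP//B3LYP-D3(BJ)/def2-SVP in the gas phase.

What about the energy between the two end minima? For the ring closure I find a reaction energy of 29.1 kcal/mol in electronic energy between the minima at the two ends of the path at B3LYP-D3(BJ)/def2-SVP in the gas phase. The second value is a reaction energy of 28.6 kcal/mol in electronic energy between the minima at the two ends of the path at B3LYP/def2-SVP//B3LYP-D3(BJ)/def2-SVP in the gas phase. The third is a reaction energy of 20.9 kcal/mol in electronic energy between the minima at the two ends of the path at M06-2X/def2-TZVP//B3LYP-D3(BJ)/def2-SVP in the gas phase.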